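`C[C@@H:9]1[CH:7]=[CH:2][S:8]1`

The bonds at stake are S8-C9, C7-C9, S8-C2 and C2-C7, in `C[C@@H:9]1[CH:7]=[CH:2][S:8]1>>C/[CH:9]=[CH:7]/[CH:2]=[S:8]`. The step drawn here, read from left to right, is a four-electron ring opening of a 2H-thiete.

What is lost, and what is new? S8-C9 breaks. No pair of atoms that stand apart in the reactant is joined in the product. C7-C9 rises to a double bond, S8-C2 rises to a double bond, and C2-C7 drops to a single bond.

What is each molecule? The reactant is a four-membered ring of S8, C2, C7 and C9, with its one double bond between C2 and C7. The product is an open chain, a thioaldehyde with S8 at its end, and its carbon-carbon double bond is drawn trans.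

What sits at the reacting atoms? C9 carries a methyl group and one hydrogen, and it is a stereocentre in the reactant as drawn. C2 and C7 carry one hydrogen each.

The energies are electronic, in the gas phase; each reaction energy is taken between the reactant and the product, each at its lowest located minimum; one set of geometries, optimised at B3LYP-D3(BJ)/def2-SVP, serves both levels. For this step the calculation gives a reaction energy of -6.4 kcal/mol at M06-2X/def2-TZVP and of -5.1 kcal/mol at ωB97M-V/def2-TZVP; the shift is +1.3 kcal/mol. In this class, with 106 steps counted, the same change of level shifts the reaction energy by +1.4 kcal/mol in the median, by +0.6 kcal/mol to +2.1 kcal/mol in eight of ten; this step, one of those counted, lies inside that span. On a further step of the class, add 1.4 kcal/mol to the value at M06-2X/def2-TZVP, and the result estimates that step's reaction energy at ωB97M-V/def2-TZVP, usually to within 0.8 kcal/mol, that span's farthest reach from its median; it is the shift's spread that the margin measures: how near either level comes to the true value is another matter; in this class the margin exceeds half of the median shift (0.8 kcal/mol against 1.4 kcal/mol): eight of ten counted steps shift the same way, by anything from +0.6 kcal/mol to +2.1 kcal/mol, so the rule gives the direction rather than the size. On this step: -6.4 kcal/mol plus 1.4 kcal/mol gives -5.0 kcal/mol; at ωB97M-V/def2-TZVP the calculation gives -5.1 kcal/mol; the two values lie 0.1 kcal/mol apart, inside the margin; without the median shift the two values lie 1.3 kcal/mol apart.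

How often such an estimate holds was counted on some computed cases of the class; for further cases it may hold less often.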